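The first partner, `O=[C:2]1N[CH2:5]1`, is a ring of three atoms. C2 bears the carbonyl oxygen, C5 is a methylene group, and one nitrogen with its hydrogen is bonded to both carbons. The second partner, `N=[C:8]=[CH2:7]`, is a chain of three heavy atoms. C7 is its terminal methylene group, and C8 is the central carbon, joined by double bonds to C7 on one side and to the imine nitrogen on the other. The product `[H]/N=[C:8]1/[CH2:7][C:2](=O)N[CH2:5]1` is a ring of five atoms, which runs from C8 through C7, C2 and the ring nitrogen to C5 and back to C8. The carbonyl oxygen stays on C2, and the imine nitrogen stays on C8, outside the ring.

A comparison of the two sides of `O=[C:2]1N[CH2:5]1.N=[C:8]=[CH2:7]>>[H]/N=[C:8]1/[CH2:7][C:2](=O)N[CH2:5]1` gives the bonds that change. C7-C2 forms between the methylene end of the chain and the carbonyl carbon. C5-C8 forms between the methylene group of the small ring and the central carbon of the chain. C5-C2 breaks, so the ring of three atoms opens and the two carbons of the chain are inserted between its carbon atoms. C7-C8, drawn double in the chain, drops to a single bond in the product. The reacting atoms C2, C5, C8 and C7 make up a ring of four atoms at the transition state.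

Three questions are open. Do the two new bonds change as a pair or one by one? Where on the path does the transition state lie? How high is the barrier?

Two conventions are needed for the answers: the charges are IAO charges and the bond orders are of Wiberg's kind, in the IAO basis. For the energies, what follows is electronic energy at B3LYP-D3(BJ)/def2-SVP in the gas phase wherever nothing else is named, with each barrier counted from the complex of the two partners.

The sequence of the two new bonds comes from the bond orders followed from the reactant end to the product end, and the calculation gives that along the path C5-C8 lags behind C7-C2. For the bond of the small ring that opens, the calculation gives that along the path C7-C2 changes before C5-C2.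

The top of the energy profile is located next, and by the calculation the transition state lies at 37% of the stretch of the path in which the bonds change. For its height the calculation gives a 42.2 kcal/mol barrier in electronic energy above the complex of the two partners at B3LYP-D3(BJ)/def2-SVP in the gas phase. A single-point energy on the same geometry gives a 40.6 kcal/mol barrier in electronic energy above the complex of the two partners at ωB97M-V/def2-TZVP//B3LYP-D3(BJ)/def2-SVP in the gas phase.

Beyond the transition state the thing to look at is the contact between C5 and its two possible carbon neighbours, C2 and C8, beside the link from C7 to the carbonyl carbon. The calculation gives that at 51% of the stretch of the path in which the bonds change the electronic energy at B3LYP-D3(BJ)/def2-SVP in the gas phase is 34.1 kcal/mol above the complex of the two partners, with C5-C8 at 2.51 Å (bond order 0.34), C7-C2 at 1.57 Å (0.85), C5-C2 at 1.82 Å (0.38).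

What remains is the closure of the ring of five atoms. The distance between C5 and C8 and the separation of the two former ring carbons are the quantities to read near the product end. There the calculation gives that at 98% of that stretch the energy is -26.6 kcal/mol, with C5-C8 at 1.83 Å (bond order 0.86), C7-C2 at 1.53 Å (0.93), C5-C2 at 2.13 Å (0.04).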